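Start with the groups around the reacting atoms in `c1ccc(O/[C:8]([CH3:9])=[CH:7]/[CH:4]=[O:3])cc1>>c1ccc(O[C:8](=[CH2:9])/[CH:7]=[CH:4]\[OH:3])cc1`. C9 is the carbon of a methyl group sitting on C8, and H9 is one of its hydrogens. C8 also carries a phenoxy group through its oxygen, and it is double-bonded to C7. C7 is joined to C4, the aldehyde carbon, and C4 is double-bonded to O3. What must change? H9-C9 breaks and H9-O3 forms. Along the chain, C9-C8 rises to a double bond, C8-C7 drops to a single bond, C7-C4 rises to a double bond and C4-O3 drops to a single bond.

As drawn, from left to right, this step is a [1,5] sigmatropic shift of hydrogen from a methyl group, cis to the carbonyl group, to the oxygen of an enone or enal, giving a dienol.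

How high is the barrier, and what do you mean by "the barrier" at all? Which kind of energy do you quote, and from which point do you count?

Let us fix the convention: here the level is ωB97M-V/def2-TZVP//B3LYP-D3(BJ)/def2-SVP in the gas phase, energies are told in electronic energy and a barrier is measured from the reactant at its lowest located minimum, save where something else is named. On that footing, the calculation gives a barrier that comes to 29.0 kcal/mol above the reactant at its lowest located minimum, in electronic energy at ωB97M-V/def2-TZVP//B3LYP-D3(BJ)/def2-SVP in the gas phase.

Now bring in the vibrations. What does zero-point energy do? You get a barrier that comes to 26.4 kcal/mol above the reactant at its lowest located minimum, in electronic energy with zero-point energy at ωB97M-V/def2-TZVP//B3LYP-D3(BJ)/def2-SVP in the gas phase. Step on to the thermal corrections and you have a barrier that comes to 25.6 kcal/mol above the reactant at its lowest located minimum, in enthalpy at ωB97M-V/def2-TZVP//B3LYP-D3(BJ)/def2-SVP in the gas phase. And free energy? Here you find a barrier that comes to 27.3 kcal/mol above the reactant at its lowest located minimum, in free energy (harmonic, 1 atm) at ωB97M-V/def2-TZVP//B3LYP-D3(BJ)/def2-SVP in the gas phase.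

What about the soft vibrations? Grimme's treatment gives each vibration an entropy between that of a harmonic oscillator and that of a free rotor, closer to the rotor the softer the vibration, while zero-point energy and enthalpy stay harmonic. With that treatment you have a barrier that comes to 27.3 kcal/mol above the reactant at its lowest located minimum, in free energy (low modes after Grimme, 1 atm) at ωB97M-V/def2-TZVP//B3LYP-D3(BJ)/def2-SVP in the gas phase.

Switch the standard state, and the harmonic treatment stands at a barrier that comes to 27.3 kcal/mol above the reactant at its lowest located minimum, in free energy (harmonic, 1 M) at ωB97M-V/def2-TZVP//B3LYP-D3(BJ)/def2-SVP in the gas phase. Grimme's treatment then stands at a barrier that comes to 27.3 kcal/mol above the reactant at its lowest located minimum, in free energy (low modes after Grimme, 1 M) at ωB97M-V/def2-TZVP//B3LYP-D3(BJ)/def2-SVP in the gas phase.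

From where do you count? Until now the zero has been the reactant at its lowest located minimum. The minimum at the reactant end of the path is a starting point of its own, and from there you get a barrier that comes to 28.9 kcal/mol above the minimum at the reactant end of the path, in electronic energy at ωB97M-V/def2-TZVP//B3LYP-D3(BJ)/def2-SVP in the gas phase.

Where does the step lead? The step has a 12.1 kcal/mol reaction energy between the minima at the two ends of the path, in electronic energy at ωB97M-V/def2-TZVP//B3LYP-D3(BJ)/def2-SVP in the gas phase. You also have a 13.9 kcal/mol reaction energy between the minima at the two ends of the path, in electronic energy at B3LYP-D3(BJ)/def2-SVP in the gas phase.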